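On the reacting atoms of `C[NH:6][CH2:2][C:1](C)(O)[O:8]N>>C[NH:6][C:1](C)(O)[CH2:2][O:8]N` sit a methyl group and a hydroxyl group at C1, two hydrogens at C2, a methyl group and one hydrogen at N6, and a terminal amino group at O8. The steps of one class all share one pattern of changing bonds between the same elements; in this step a carbon-nitrogen bond forms, a carbon-oxygen bond forms, a carbon-nitrogen bond breaks and a carbon-oxygen bond breaks; the members are steps that start from one molecule, taken from two public data sets and computed anew. Of a structure only the changing bonds, and which of them have an atom in common, decide on membership; 9 non-hydrogen atoms is the largest member's size.

The reactant, `C[NH:6][CH2:2][C:1](C)(O)[O:8]N`, is an open chain, and no atom in it carries a formal charge. C1 is the one branching carbon of that chain: it has no hydrogen, and its four single bonds run to C2, to O8, to the methyl carbon and to the hydroxyl oxygen. C2 is a methylene carbon that links C1 to N6. The molecule holds two nitrogens and two oxygens, and of these N6 and O8 are the reacting ones. Four bonds change, all among C1, C2, N6 and O8. C1-O8 breaks and C2-N6 breaks. C1-N6 forms and C2-O8 forms. At the saddle point the reacting atoms form a ring of four atoms. In the product, `C[NH:6][C:1](C)(O)[CH2:2][O:8]N`, the new bonds place N6 on C1, beside the methyl and hydroxyl groups there, and O8 on the methylene carbon C2.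

The two barriers told here count from the minimum at the reactant end of the path; in this class one molecule passes through the saddle point; all at B3LYP-D3(BJ)/def2-SVP, geometries and harmonic frequencies too, as an ideal gas at 298.15 K and 1 atm. Zero-point energy, thermal enthalpy and entropy all change on the way up; the first two changes, and minus the temperature times the third, make the electronic barrier a free energy of activation. This step's barrier goes from 86.1 kcal/mol in electronic energy to 82.2 kcal/mol in free energy: by -3.9 kcal/mol. A lone molecule gives up neither its translation nor much of its rotation on the way up, so the entropy term stays small: -0.6 kcal/mol. Four in five of 104 counted steps of the class show a correction from -5.5 kcal/mol to -2.4 kcal/mol, median -4.1 kcal/mol; this step's correction lies inside that range. For a further step of the class: its electronic barrier less 4.1 kcal/mol, margin 1.7 kcal/mol: enough in at least four of five counted steps. Here: 86.1 kcal/mol less 4.1 kcal/mol leaves 82.0 kcal/mol, against 82.2 kcal/mol computed: 0.2 kcal/mol apart, inside the margin.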